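To the forecaster, the first question on seeing the structures was how strong one bond would be. The reaction as drawn is `C([C@@H](NC([C@@]1(CC[C@H]2[C@H](C(=O)O)[C@H:3]21)N)=O)C)(=O)O.[N:8]1(C(=O)c2c(cccc2)C1=O)[O:9]>>N(C(=O)[C@@]1(CC[C@@H]2[C:3]1[C@H]2C(=O)O)N)[C@H](C(=O)O)C.O=C1c2ccccc2C(=O)[N:8]1[OH:9]`. The drawing shows a hydrogen atom transfer to the phthalimide N-oxyl radical. The forecaster had the structures, the bonds that change, the method and the questions, but no number. The substrate holds a three-membered ring fused to a five-membered ring. C3 is one of the ring-fusion carbons and bears H3. The phthalimide oxyl carries O9 on N8. The C3-H3 bond breaks and the H3-O9 bond forms. The forecaster reasoned that a carbon-hydrogen bond on a cyclopropane carbon would be strong. It expected the radical left behind to be bent and to gain little from neighbouring groups. The forecaster judged that the amino group and the amide carbonyl on the adjacent carbon could not conjugate with the radical orbital. It thought the acid group on the three-membered ring would offer little help and would mildly deactivate the site toward an electrophilic oxygen radical. Some polar assistance might come from the nearby amine, though the forecaster expected this to be small. The oxygen-hydrogen bond made in the product should be comparatively weak, and the forecaster concluded that the step should be clearly endothermic. An endothermic step of this kind should need a barrier above those of benzylic or alpha-heteroatom hydrogens. The forecaster reasoned that an uphill step should have a late transition state. There C3-H3 should be stretched and H3-O9 should be advanced towards its final length. Numbers mean gas-phase free energy (low modes treated after Grimme, 1 atm and 298 K), counted from the complex of both partners. Both geometries and energies come from the neural network potential OrbMol v2. The potential imitates ωB97M-V with def2-TZVPD. A small network taught on like steps at the potential's target DFT level adjusted the electronic energies and left the geometries unchanged. The step carries an energy of reaction of 28.1 kcal/mol between the path's two minima, the products lying together as one complex. For the climb itself the calculation gives a barrier of 32.3 kcal/mol, and the blind forecast of 26.0 kcal/mol for the barrier turned out 6.3 kcal/mol too low. The oxyl side shows N8-O9 of length 1.25 Å at the path's start, an N8-O9 distance of 1.34 Å at the saddle and an N8-O9 distance of 1.36 Å in the path's last minimum. Turning to the bond that breaks, the reactant has C3-H3 measuring 1.08 Å at the start of the path. The transition state shows a C3-H3 length of 1.42 Å in the transition structure, and the forecast of 1.37 Å for C3-H3 ended up 0.05 Å too short. On the oxygen side of the transferred hydrogen, the product has an H3-O9 length of 0.98 Å in the path's last minimum. The transition state has H3-O9 at 1.12 Å in the transition structure, and the forecast of 1.17 Å for H3-O9 came out 0.05 Å too long. The barrier starts from one conformer and arrangement of the partners, and a lower one may exist. The drawing leaves out a hydrogen bond from a hydroxyl hydrogen that stays on its atom to a carbonyl oxygen (two bonds from N8), present at all three points. Not drawn is a hydrogen bond at the end, from the former H3 to a carbonyl oxygen. The drawing leaves out a hydrogen bond from another hydroxyl hydrogen that stays on its atom to a carbonyl oxygen (two bonds from N8), present at the end. The thermal terms come from the uncorrected potential.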